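How far along its path does the saddle point of this step lie, and where does that place the step among its class?

At the reactant end of the path, before any bond has started to change, there are two separate molecules, each with the bonds it has as drawn. The step, written with labels on the reacting atoms, is `O=[C:1]=[CH:7]F.FC(F)(F)[CH:9]=[O:5]>>O=[C:1]1[C@@H:7](F)[C@H:9](C(F)(F)F)[O:5]1`. The step drawn here, read from left to right, is a [2+2] cycloaddition of a ketene with a carbonyl compound to a beta-lactone.

The ketene is `O=[C:1]=[CH:7]F`. Its central carbon, C1, carries a double bond to an unlabelled oxygen atom and a double bond to C7, and it bears nothing else. C7, at the other end of that chain of double bonds, bears one fluorine atom and one hydrogen atom. The carbonyl compound is `[O:5]=[CH:9]C(F)(F)F`, an aldehyde. In it C9 is double-bonded to O5, and C9 bears one hydrogen atom and a trifluoromethyl group. O5 bears no other group. Of the four reacting atoms, C1, C7 and C9 are carbons and O5 is an oxygen. One fluorine atom thus stands directly on C7, and three fluorine atoms stand on the carbon next to C9.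

Now the bonds. C7 of the ketene joins C9 of the aldehyde, and C7-C9 forms as a new bond. C1 joins O5, and C1-O5 forms as a new bond. These are the two bonds that form in the step: one between carbon and carbon, one between carbon and oxygen. C7-C1 drops to a single bond, and C9-O5 drops to a single bond. The drawn product is `O=[C:1]1[O:5][C@@H:9](C(F)(F)F)[C@@H:7]1F`. Going round its atoms, C1 is bonded to C7, C7 to C9, C9 to O5 and O5 to C1, so a ring closes. The product holds a four-membered ring of three carbons and one oxygen, with a carbonyl oxygen outside the ring. The groups stay on the atoms that bore them: the fluorine atom and a hydrogen atom on C7, the trifluoromethyl group and a hydrogen atom on C9. C7 and C9 are now bonded neighbours, and each is a stereocentre as drawn.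

At B3LYP-D3(BJ)/def2-SVP in the gas phase: electronic energies, counted from the complex of the two partners; a bond's progress is the share made of its change in Wiberg bond order between the path's two ends. 12.5 kcal/mol up to the saddle point, -43.7 kcal/mol from end to end of the path. The saddle point in numbers: C7-C9 2.25 Å (bond order 0.28) and C1-O5 2.02 Å (bond order 0.26). The 342 steps of its class, computed alike, have a median of 34% for how far the two forming bonds have come at the saddle point, and eight of ten lie between 29% and 41%; here it is 27% on the mean: this step lies under the lower end of that span. These steps split at their median reaction energy, -30.7 kcal/mol: the more downhill half has its saddle points at a median of 32%, the other half at 36%: 4 points apart, the more downhill half the less far along, but step by step the tie is weak (a correlation of +0.33 between reaction energy and progress; under +0.50): in this class the two halves do not part clearly; this step is of the more downhill half. Its class beside two others computed alike, in the order of their median reaction energies; each gives that median and the median of how far the bonds have come at the saddle points: a diimide reduction of an alkyne, 67 steps: -89.5 kcal/mol, 15%; this step's class, 342 steps: -30.7 kcal/mol, 34%; a Nazarov cyclisation, 34 steps: -2.8 kcal/mol, 45%. On a next step of this step's class allow for 7 points to either side of the class's median: eight of ten or more of its steps lie within that.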